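The groups at the reacting atoms can be read off the reaction as drawn: `CCC[C:4]#[N+:8][S-:3].NC(=O)[CH:1]=[CH2:2]>>CCC[C:4]1=[N:8][S:3][C@H:1](C(N)=O)[CH2:2]1`. On the left stands `CCC[C:4]#[N+:8][S-:3]`, a chain that ends in the three atoms C4, N8 and S3. C4 bears a propyl group and is otherwise bonded to N8 alone. N8 bears no group of its own and carries the formal positive charge. S3 is the terminal atom and carries the formal negative charge. The partner is `NC(=O)[CH:1]=[CH2:2]`, in which a carbon-carbon double bond links C1 and C2. C1 bears a primary amide group, attached through the amide carbon, and one hydrogen. C2 is an unsubstituted methylene end with two hydrogens. Each molecule therefore has one substituent at the atoms that react: the propyl group on C4 and the amide group on C1. As drawn, from left to right, this step is a 1,3-dipolar cycloaddition of a nitrile sulfide to an alkene.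

Two new bonds close the ring. C4-C2 forms between the propyl-bearing carbon and the methylene end of the alkene. S3-C1 forms between the sulfur end and the amide-bearing carbon. C2-C1 drops to a single bond. C4-N8 is drawn triple on the left and double on the right. N8 and S3 bear no formal charge on the right, and sulfur remains attached to nitrogen. No atom leaves either molecule, and the product holds every atom of both reactants. That product is `CCC[C:4]1=[N:8][S:3][C@H:1](C(N)=O)[CH2:2]1`.

Its ring has five members: one sulfur, one nitrogen and three carbons. Walking round it leads from C4 to N8, on to S3, then to C1 and C2, and back to C4. The propyl group remains on C4, which is now a ring carbon doubly bonded to nitrogen. The amide group remains on C1, which stands next to S3 in the ring and is drawn as a stereocentre of one defined configuration. C2 remains a methylene group, now placed between C4 and C1.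

Counted from the complex of the two partners, the energies are electronic, at B3LYP-D3(BJ)/def2-SVP in the gas phase; how far a bond has come is measured by the share made of its change in Wiberg bond order from end to end of the path. This step's barrier is 14.2 kcal/mol and its reaction energy -30.1 kcal/mol. At the saddle point C4-C2 measures 2.18 Å (bond order 0.30) and S3-C1 measures 2.81 Å (bond order 0.22). At the saddle point the two forming bonds have come 26% of their way on the mean; its class, 410 steps computed alike, has a median of 27%, with eight of ten from 22% to 32%: this step lies inside that span. Halved at the median of their reaction energies, -33.6 kcal/mol, these steps show a median of 26% at the saddle points of the more downhill half and of 29% in the other half: in this class the bonds have come less far at the saddle points of the more downhill steps; this step is of the less downhill half. Beside two other classes computed alike, from the most downhill on, each with its median reaction energy and the median of how far the bonds have come at its saddle points: this step's own class, 410 steps: -33.6 kcal/mol, 27%; 43 steps of the kind a 4 pi electrocyclic ring closure of a pentadienyl cation: -19.5 kcal/mol, 29%; 71 steps of the kind a 1,3-dipolar cycloaddition of nitrous oxide to an alkene: +0.9 kcal/mol, 42%. A next step of this step's class has 5 points to allow for around the class's median: eight of ten or more of its steps keep within that; less far the more downhill that next step is. With the geometries unchanged, a better level, ωB97M-V/def2-TZVP, gives this step a reaction energy of -38.8 kcal/mol. At ωB97M-V/def2-TZVP the median reaction energy for this step's class would be about -44 kcal/mol in place of -33.6 kcal/mol. At ωB97M-V/def2-TZVP the median reaction energy for the 1,3-dipolar cycloaddition of nitrous oxide to an alkene would be about -5 kcal/mol in place of +0.9 kcal/mol, so over half of the steps counted for it are downhill, not uphill.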